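In the reactant `COC(OC)/[CH:4]=[CH:9]\[CH2:1][N:6]=[N+:2]=[N-:7]`, C4 carries one hydrogen and a carbon bearing two methoxy groups, C9 carries one hydrogen, and C1 is a methylene group bound to N6 of the azide chain N6, N2, N7; the two carbon substituents on the C9-C4 double bond stand cis as drawn. The product is `COC(OC)[C@@H:4]([CH:9]=[CH2:1])[N:7]=[N+:2]=[N-:6]`. As drawn, from left to right, this step is a [3,3]-sigmatropic shift of an allylic azide (Winstein rearrangement). N7-C4 forms at the carbon that bears the dimethoxymethyl group, and N6-C1 breaks at the methylene end. C1-C9 rises to a double bond and C9-C4 drops to a single bond, which gives a terminal vinyl group on C4. The formal negative charge stands on N7 in the reactant and on N6 in the product. In the product C4 bears four different substituents, namely hydrogen, the azide chain, the vinyl group and the dimethoxymethyl group, and it is drawn as a stereocentre of defined configuration. The geometries are those optimised in the gas phase, and a solvent model enters by single-point energies on them; as its zero a barrier has the reactant at its lowest located minimum; every barrier here is an electronic energy at B3LYP-D3(BJ)/def2-SVP. In the gas phase this step's barrier is 26.1 kcal/mol; in a conductor-like polarizable continuum model of toluene it is 25.2 kcal/mol, a shift of -0.9 kcal/mol with the change of medium. Taking the 140 counted steps of the class together, a median shift of -0.9 kcal/mol is found, and a span of -1.4 kcal/mol to -0.4 kcal/mol for eight of ten; this step is one of the counted; it lies within that span. When a further step of the class is taken up, the class's rule gives that step's barrier in the conductor-like model of toluene as the one in the gas phase less 0.9 kcal/mol, in most cases within 0.5 kcal/mol (so far does the span reach from its median); the margin speaks of the shift alone and leaves open whether the continuum model is right; at 0.5 kcal/mol the margin is over half of the median's 0.9 kcal/mol: the rule says which way the barrier shifts rather than how far. For the step at hand, 26.1 kcal/mol less 0.9 kcal/mol gives 25.2 kcal/mol, the very value computed in the conductor-like model of toluene, to the tenth; without the 0.9 kcal/mol of the rule the gap is 0.9 kcal/mol.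

How often such an estimate holds was counted on some computed cases of the class; for further cases it may hold less often.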